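`[H]/N=[C:8](\C)[CH2:5][CH:3](O)[OH:6]`

Two hydroxyl groups and a hydrogen sit on C3, and a methyl group and an imine nitrogen carrying its own hydrogen sit on C8, in the step `[H]/N=[C:8](\C)[CH2:5][CH:3](O)[OH:6]>>O[CH:3]=[CH2:5].[H]/N=[C:8](\C)[OH:6]`. The class of this step gathers steps that start from one molecule, drawn from two public data sets and recomputed alike, in each of which, as here, a carbon-oxygen bond forms, a carbon-carbon bond breaks, a carbon-oxygen bond breaks and a carbon-carbon single bond becomes a double bond. In the steps of one class the same bonds change and the same ones share an atom; the members have at most 10 non-hydrogen atoms. The starting molecule, `[H]/N=[C:8](\C)[CH2:5][CH:3](O)[OH:6]`, is a short open chain. C3 is the carbon of a geminal diol, C5 is the methylene group linking it to C8, and C8 is the imine carbon. O6 is one of the two hydroxyl oxygens on C3, and the second one carries no label. This one chain comes apart into two molecules. The C3-O6 bond breaks and the C8-O6 bond forms, which moves that hydroxyl group from C3 onto the imine carbon. The C5-C8 bond breaks as well, and this cuts the carbon chain between the methylene group and the imine carbon. At the saddle point, C8, C5, C3 and O6 make up a ring of four atoms. The products are the enol `[CH2:5]=[CH:3]O`, in which C3 bears a single hydroxyl group and C3-C5 has become a double bond, and `[H]/N=[C:8](\C)[OH:6]`, in which C8 bears O6. Counted from the minimum at the reactant end of the path: electronic energies, gas phase, geometries from B3LYP-D3(BJ)/def2-SVP throughout. -0.2 kcal/mol: by so much this step's barrier moves from B3LYP/def2-SVP, 80.1 kcal/mol, to B3LYP-D3(BJ)/def2-SVP, 79.9 kcal/mol. Among the 343 steps of its class computed alike the median move is -0.1 kcal/mol; between -0.8 kcal/mol and +0.4 kcal/mol lie eight of ten: this step lies inside that span. A small median move, -0.1 kcal/mol: the allowance is what to mind; for a next step computed alike expect the barrier at B3LYP-D3(BJ)/def2-SVP within 0.7 kcal/mol of its barrier at B3LYP/def2-SVP plus the class's median: eight of ten or more of the counted steps lay inside. With nothing added this step's barriers at B3LYP/def2-SVP and at B3LYP-D3(BJ)/def2-SVP lie 0.2 kcal/mol apart; once the median is added the distance is 0.1 kcal/mol (the sum: 80.0 kcal/mol): within the allowance. This step is itself among the 343 steps counted.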